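In `FC(F)[C@@:6]([CH:1]=[O:8])([O-:5])[CH:9](F)F>>FC(F)[C:6]([C@H:1]([O-:8])[CH:9](F)F)=[O:5]`, what has to happen to the bonds, and what does it cost?

Start with the bonds, named by their atoms. C9-C1 forms and C6-C9 breaks. O5-C6 rises to a double bond, and C1-O8 drops to a single bond.

Now look at what sits on those atoms. C6 carries O5, which bears the negative charge, and two difluoromethyl groups. C9 is the carbon of one of these groups. C1 carries a hydrogen and O8. In the product, C6 keeps O5 and the other difluoromethyl group, while C1 holds its hydrogen, O8 and C9. The negative charge now stands on O8, so the group around C9 has travelled between two neighbouring carbons.

As drawn, from left to right, this step is an alpha-ketol rearrangement of an alkoxide, a carbon group passing from the carbinol carbon to the carbonyl carbon.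

That leaves several open questions. Is there a stopping point between the two ends? Is C9 bound to both carbons on the way, or does it come loose? Which of C6-C9 and C9-C1 changes first? What happens to the charges on the three carbons involved?

Take the stopping point. The path runs in one stage.

For the bonds themselves, by bond order is meant the Wiberg bond order in the IAO basis, by charge the IAO charge. The path starts from C6-C9 at 1.55 Å at the reactant end of the path. The saddle point, with a single imaginary frequency of 290i cm-1, has 2.16 Å for C9-C1 and 2.23 Å for C6-C9 at the transition state. The two bonds to C9 appear as C9-C1 with a bond order of 0.30 and C6-C9 with a bond order of 0.27.

As for the sequence, along the path C6-C9 changes before C9-C1. C6-C9 has covered 70% of the way to its product bond order at the transition state, while C9-C1 has covered 32% of the way to its product bond order. On average the two forming and breaking bonds stand at 51% of their change in bond order, and this is a central transition state.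

Next, the charges. The travelling carbon shows C9 with a charge of 0.41 e at the reactant end of the path and C9 with a charge of 0.28 e at the transition state. The carbon it leaves shows C6 with a charge of 0.16 e at the reactant end of the path and C6 with a charge of 0.26 e at the transition state. The carbon it reaches shows C1 with a charge of 0.24 e at the reactant end of the path and C1 with a charge of 0.17 e at the transition state.

Now for the cost of the step. The level is B3LYP-D3(BJ)/ma-def2-SVP (with p functions on hydrogen) in a conductor-like polarizable continuum model of water and the energies are given in electronic energy, unless something else is named; a barrier is counted from the minimum at the reactant end of the path; the geometries were optimised in that medium too. How high is the barrier? The barrier in electronic energy above the minimum at the reactant end of the path in a conductor-like polarizable continuum model of water, always with the saddle point and the minima on both sides as optimised at B3LYP-D3(BJ)/ma-def2-SVP (with p functions on hydrogen), comes to 24.7 kcal/mol at B3LYP-D3(BJ)/ma-def2-SVP (with p functions on hydrogen), 23.2 kcal/mol at B3LYP-D3(BJ)/def2-TZVP, 28.8 kcal/mol at M06-2X/def2-TZVP and 25.5 kcal/mol at PBE0-D3(BJ)/def2-TZVP.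

And where does the step end? The path closes with a reaction energy of 1.0 kcal/mol between the minima at the two ends of the path, in electronic energy at B3LYP-D3(BJ)/ma-def2-SVP (with p functions on hydrogen) in a conductor-like polarizable continuum model of water.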